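A: Take this step: `C/[N:3]=[CH:1]/N[CH2:5][CH:6]=O>>C[N:3]([CH:6]=O)[CH:1]1N[CH2:5]1`. The forecaster reasoned that a four-centre shift of the formyl group would have no good orbital overlap path.

B: Before we go further, what can be read off the drawing?

A: C5 is bonded to the secondary nitrogen and to C6, while N3 carries the methyl group and a double bond to C1. C5-C6 breaks, C5-C1 and C6-N3 form, and C1-N3 drops to a single bond. C1, C5 and the secondary nitrogen end up in a three-membered ring. The methyl group stays on N3, and C6 keeps its oxygen. The reacting atoms C1, N3, C6 and C5 make a ring of four atoms at the transition state.

B: What was the reasoning on the height of the climb?

A: The forecaster judged that the new ring would cost energy in the product and would cost even more at the transition state. The forecaster thought N3 would be a reasonable nucleophile toward the carbonyl carbon and expected the formyl group to be a good migrating group. It expected these two helps to fall short of paying for the ring.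

B: And where should the saddle point lie along the path?

A: The forecaster reasoned that the product should lie uphill because it should trade conjugation and a carbon-carbon bond for a three-membered ring. The forecaster concluded that the transition state should resemble the product and should sit late, with fairly short forming bonds.

B: Which of the two forming bonds should be the shorter?

A: The forecaster reasoned that attack of N3 on C6 would be the better-assisted event. It expected C6-N3 to be the shorter of the two.

B: Now the calculation. Which convention applies to its energies?

A: The level is ωB97M-V/def2-TZVP//B3LYP-D3(BJ)/def2-SVP in the gas phase and the energies are given in electronic energy, unless something else is named; a barrier is counted from the minimum at the reactant end of the path.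

B: How do the two ends of the path compare?

A: The step carries a reaction energy in electronic energy between the minima at the two ends of the path at ωB97M-V/def2-TZVP//B3LYP-D3(BJ)/def2-SVP in the gas phase that comes to 3.1 kcal/mol.

B: And the climb itself?

A: The calculation arrives at a barrier in electronic energy above the minimum at the reactant end of the path at ωB97M-V/def2-TZVP//B3LYP-D3(BJ)/def2-SVP in the gas phase that comes to 82.4 kcal/mol. The blind forecast of 57.0 kcal/mol for the barrier in electronic energy above the minimum at the reactant end of the path at ωB97M-V/def2-TZVP//B3LYP-D3(BJ)/def2-SVP in the gas phase was 25.4 kcal/mol too low.

B: Is there any stop along the way?

A: The path runs in one stage, and its saddle point has a single imaginary frequency of 886i cm-1.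

B: Let us take the bonds one by one, starting with the ring closure.

A: The optimised path sets C5-C1 at 1.48 Å at the product end of the path beside C5-C1 at 1.83 Å at the transition state. The forecast of 2.10 Å for C5-C1 was 0.27 Å too long.

B: What about the bond to N3?

A: Here the path pairs C6-N3 at 1.37 Å at the product end of the path with C6-N3 at 1.73 Å at the transition state. The forecast of 1.92 Å for C6-N3 was 0.19 Å too long.

B: And the bond that breaks?

A: The computed values are C5-C6 at 1.53 Å at the reactant end of the path and C5-C6 at 2.02 Å at the transition state.

B: Which measure of bonding comes next?

A: Bond orders are Wiberg bond orders in the IAO basis and charges are IAO charges, at B3LYP-D3(BJ)/def2-SVP. The saddle point carries C5-C1 with a bond order of 0.38 at the transition state, C6-N3 with a bond order of 0.58 and C5-C6 with a bond order of 0.45. The double bond of the drawing appears as C1-N3 with a bond order of 1.25.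

B: And the charges on C1 and C5?

A: The calculation sets 0.12 e on C1 at the reactant end of the path against 0.24 e on C1 at the transition state. For the methylene carbon it sets -0.18 e on C5 at the reactant end of the path against -0.26 e on C5 at the transition state.

B: How is the motion across the saddle point shared out?

A: Of the stretching of the three forming and breaking bonds in the imaginary mode, C5-C1 makes up 32%. For the other two bonds, of the stretching of the three forming and breaking bonds in the imaginary mode, C6-N3 makes up 37%, and of the stretching of the three forming and breaking bonds in the imaginary mode, C5-C6 makes up 31%.

B: How far has each bond come?

A: C5-C1 has made 38% of its change in bond order at the transition state, C6-N3 has made 48% of its change in bond order, and C5-C6 has made 53% of its change in bond order. Across the set, the three forming and breaking bonds have made 46% of their change in bond order on average, with a synchronicity of 0.91 at the transition state. The blind forecast that the transition state would be late does not hold: the saddle point is central.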